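Which bonds have to be made, and which broken, in `O=C(C(F)(F)F)[c:8]1nc[cH:6][n:7][n:1]1.COC(=O)CC[C:9]#[CH:5]>>COC(=O)CC[c:9]1[c:8](C(=O)C(F)(F)F)nc[cH:6][cH:5]1.[N:7]#[N:1]`?

The step drawn here, read from left to right, is a Diels-Alder reaction of a triazine or pyridazine with an alkyne in which dinitrogen leaves in the same kinetic step. From the saddle point the path followed at this level leads down to the aromatic ring and dinitrogen and passes the bicyclic adduct's geometry without stopping at a minimum.

Which atoms are involved? Two bonds form, C8-C9 and C6-C5, each joining a ring carbon to an alkyne carbon. Two bonds break, C8-N1 and N7-C6, both inside the ring. N1 and N7 leave as dinitrogen.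

What is the ring molecule? It is a triazine with six ring atoms, three of them nitrogen. N1 and N7 are adjacent, with N1 bonded to C8 and N7 bonded to C6. On the other side of the ring, an unlabelled nitrogen and an unlabelled carbon bearing hydrogen link C8 to C6.

What sits at the reacting atoms? C8 carries a trifluoroacetyl group, attached through its carbonyl carbon, and C6 carries hydrogen. The other molecule is a terminal alkyne. C5 carries hydrogen, and C9 carries a chain of two methylene groups ending in a methyl ester.

What is new in the product? C8-C9 and C6-C5 close a pyridine ring, and the triple bond C9-C5 of the alkyne is a ring bond there. The trifluoroacetyl group on C8 and the ester chain on C9 now stand on neighbouring ring atoms, and C5 keeps its hydrogen as the ring neighbour of C6.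

Geometries from B3LYP-D3(BJ)/def2-SVP; on them electronic energies in the gas phase, barriers from the separated molecules. This step's barrier reads 14.2 kcal/mol at B3LYP-D3(BJ)/def2-SVP and 19.9 kcal/mol at ωB97M-V/def2-TZVP, a move by +5.7 kcal/mol. Computed alike, 296 steps of its class show a median move of +4.1 kcal/mol; eight of ten moves range from +3.0 kcal/mol to +6.4 kcal/mol: this step lies inside that span. The class's median added to the barrier at B3LYP-D3(BJ)/def2-SVP estimates the barrier at ωB97M-V/def2-TZVP for a next step computed alike, 2.3 kcal/mol being the allowance: among the steps counted the allowance covered eight of ten or more. By themselves this step's two barriers differ by 5.7 kcal/mol; adding the median gives 18.3 kcal/mol and leaves 1.6 kcal/mol: within the allowance. The 296 steps counted do not include this step.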